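Student: How high is the barrier for losing dihydrogen from `[H]/N=C/NC=O`, and what does the saddle point look like?

Tutor: Let me begin with what a forecaster thought on seeing only the drawn structures. The forecaster pictured a loss of dihydrogen through a ring of four reacting atoms. It reasoned that such a four-centre arrangement would be electronically unfavourable, so the barrier should be very high. The forecaster argued that the hydrogen on nitrogen would behave as a proton next to the formyl group. It thought that the hydrogen on carbon would leave with hydride character, helped by the imine nitrogen. In the forecaster's view this push and pull should take something off the barrier. The forecaster assumed that a pure density functional would tend to give barriers on the low side, and that the zero-point correction would take off a further amount. For the geometry, the forecaster expected the two hydrogens to stand close to each other at the saddle point, though not as close as in dihydrogen. It expected the bond from nitrogen to hydrogen to be substantially stretched there. The forecaster judged the transition state to be late, since it expected the reaction to cost energy and the bond breaking to be well advanced.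

Now read the structures yourself. The labelled reaction is `[H]/N=[CH:3]/[NH:5]C=O>>[H][H].N=[C:3]=[N:5]C=O`. In the reactant `[H]/N=[CH:3]/[NH:5]C=O`, C3 carries H3 and is bonded to N5. N5 carries H5 and the formyl group. On the product side stand `[H][H]` and `N=[C:3]=[N:5]C=O`. So H3-H5 forms, C3-H3 breaks and N5-H5 breaks. At the transition state the reacting atoms C3, H3, H5 and N5 form a ring of four atoms.

The energies at B97-D3/def2-mSVP are electronic energies with zero-point energy in the gas phase, each side as the set optimised it, the molecules of a side together as one complex: the energies and the saddle point come from the data set of Grambow, Pattanaik and Green, which checked that the motion of the imaginary mode fits the bonds that change and reports no path followed down from the saddle point. Ours, at B3LYP-D3(BJ)/def2-SVP on the set's geometries, are the bond orders (Wiberg, IAO basis), the IAO charges and any energy named at that level.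

Take the new bond between the two hydrogens to begin with. The optimised saddle point has H3-H5 at 1.01 Å at the transition state, and the other picture to set beside it has H3-H5 at 0.75 Å in the products' complex. On that distance, the blind forecast of 0.98 Å for H3-H5 at the transition state was 0.03 Å too short, which counts as a hit.

Next comes the bond from nitrogen to its hydrogen. The calculation finds N5-H5 at 1.02 Å in the reactant and N5-H5 at 1.40 Å at the transition state. The forecast of 1.42 Å for N5-H5 was 0.02 Å too long, which counts as a hit.

The third bond, from carbon to its hydrogen, shows C3-H3 at 1.10 Å in the reactant and C3-H3 at 1.54 Å at the transition state.

How far has each bond come in bond order? For the two breaking bonds, C3-H3 has made 59% of its change in bond order, and N5-H5 has made 61% of its change in bond order. For the forming bond, H3-H5 has made 34% of its change in bond order. The bond between C3 and N5 has a bond order of 1.38 for C3-N5. The measure of how evenly the bonds change is a synchronicity of 0.83 at the transition state.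

The charges can be set side by side as well, atom by atom. H3 carries a charge of 0.11 e on H3 in the reactant and a charge of -0.11 e on H3 at the transition state. For H5 the computed values are a charge of 0.29 e on H5 in the reactant and a charge of 0.26 e on H5 at the transition state. C3 has a charge of 0.13 e on C3 in the reactant and a charge of 0.33 e on C3 at the transition state.

Now the position of the saddle point between the two sides. On average the three forming and breaking bonds stand at 52% of their change in bond order. As to where that places it: the blind forecast that the transition state would be late does not hold: this is a central transition state.

That leaves the energies, which answer the opening half of your question. Between the two sides the data set has a reaction energy that comes to 23.9 kcal/mol. For the way back there is a reverse barrier of 61.3 kcal/mol above the products' complex. In the forward direction the step has a barrier of 85.2 kcal/mol above the reactant. Concerning this height, the blind forecast of 82.0 kcal/mol for the barrier was 3.2 kcal/mol too low.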